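Which bonds have to be made and broken as you go across `[H]/N=[C:5](/C)[C:9](C)(C)[NH:6][CH3:3]>>C[C-:9](C)[NH+:6]=[CH2:3].[H]/N=[CH:5]/C`? The steps of its class are taken from two public data sets and computed anew: those in which the same pattern of bonds between the same elements forms, breaks and changes in order. One bond forms, C5-H3, and two break, C9-C5 and C3-H3. What are you starting from? A single open-chain molecule, `[H]/N=[C:5](/C)[C:9](C)(C)[NH:6][CH3:3]`. Take its reacting atoms one at a time. C5 is an imine carbon: it holds a double bond to a nitrogen that bears one hydrogen, it carries a methyl group, and its remaining bond runs to C9. C9 bears no hydrogen: it holds two methyl groups and is bonded to C5 and to N6. N6 is a secondary amine nitrogen with one hydrogen of its own, bonded to C9 and C3. C3 is the carbon of the methyl group on N6, and H3 is one of its three hydrogens. Now look at where H3 goes. You see it leave C3 and end on C5, two atoms linked in the reactant through N6 and C9. What do you have at the end of the step? Two molecules take the place of one. The fragment with C5 is the small imine `[H]/N=[CH:5]/C`, in which C5 now bears the former H3 where C9 stood. The other fragment is `[CH2:3]=[NH+:6][C-:9](C)C`. In it, C3 bears two hydrogens and is drawn doubly bonded to N6, N6 is drawn with a positive formal charge, and C9 is drawn with a negative formal charge beside its two methyl groups. Electronic energies in the gas phase, barriers from the minimum at the reactant end of the path; both levels on geometries from B3LYP-D3(BJ)/def2-SVP. 65.0 kcal/mol at B3LYP/def2-SVP, 64.4 kcal/mol at B3LYP-D3(BJ)/def2-SVP: this step's barrier moves by -0.6 kcal/mol between the two. For that change the class's median is -0.2 kcal/mol over 79 steps computed alike; eight of ten lie between -0.6 kcal/mol and +0.7 kcal/mol; this step lies at the lower edge of that span. Between B3LYP/def2-SVP and B3LYP-D3(BJ)/def2-SVP the class's median move is small, -0.2 kcal/mol: on a next step of this class computed alike it is the allowance that counts: 0.9 kcal/mol around the barrier at B3LYP/def2-SVP with the median added, as in eight of ten or more of these steps. On this step itself 65.0 kcal/mol with the median added gives 64.8 kcal/mol, 0.4 kcal/mol from the 64.4 kcal/mol at B3LYP-D3(BJ)/def2-SVP: within that allowance; taken as it is, the barrier at B3LYP/def2-SVP misses that at B3LYP-D3(BJ)/def2-SVP by 0.6 kcal/mol; this step is one of the 79 steps counted. On the same geometries the more reliable ωB97M-V/def2-TZVP gives this step a barrier of 73.3 kcal/mol.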